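Take the bonds that have to be made and broken in `Fc1cccc([C:6]#[CH:3])c1.C[S:5][OH:1]>>C[S@:5]([C:6](c1cccc(F)c1)=[CH2:3])=[O:1]`: C3-H1 and C6-S5 form, and O1-H1 breaks. Read the left side with me. C3 is the terminal carbon of the alkyne, C6 is the carbon that carries the fluorinated ring, and S5 stands between a methyl group and O1, which holds H1. What do you find on the right? S5 is bonded to the methyl group, O1 and C6, and the former H1 is bonded to C3. C3-C6 is drawn triple on the left and double on the right, and S5-O1 goes from single to double.

As drawn, from left to right, this step is a syn addition of a sulfenic acid to an alkyne over five centres, giving the vinyl sulfoxide.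

Where do the energies come from? The saddle point and the minima on both sides were optimised at B3LYP-D3(BJ)/def2-SVP, and every other level you meet today is a single point on those geometries. Here is what is open. How high is the barrier? How much does that number depend on the level? What does the dispersion term contribute? And what becomes of the reaction energy?

Before any energy, a convention: unless something else is named, barriers are counted from the separated molecules and given in electronic energy, in the gas phase, at B3LYP-D3(BJ)/def2-SVP.

Begin with the level of the geometries. The calculation gives a barrier that comes to 6.3 kcal/mol in electronic energy above the separated molecules at B3LYP-D3(BJ)/def2-SVP in the gas phase. For the whole step you have a -27.0 kcal/mol reaction energy in electronic energy between the separate, relaxed molecules of the two sides at B3LYP-D3(BJ)/def2-SVP in the gas phase.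

Now the dispersion term. What is left when you take it away? This single point yields a barrier that comes to 13.4 kcal/mol in electronic energy above the separated molecules at B3LYP/def2-SVP//B3LYP-D3(BJ)/def2-SVP in the gas phase. The whole step comes with a -19.0 kcal/mol reaction energy in electronic energy between the separate, relaxed molecules of the two sides at B3LYP/def2-SVP//B3LYP-D3(BJ)/def2-SVP in the gas phase. At B3LYP-D3(BJ)/def2-SVP, in electronic energy, the D3(BJ) dispersion term lowers the barrier, counted from the separated molecules, by 7.1 kcal/mol.

Next, change the basis set alone. Here the computed value is a barrier that comes to 8.0 kcal/mol in electronic energy above the separated molecules at B3LYP-D3(BJ)/def2-TZVP//B3LYP-D3(BJ)/def2-SVP in the gas phase. For the whole step you now read a -32.9 kcal/mol reaction energy in electronic energy between the separate, relaxed molecules of the two sides at B3LYP-D3(BJ)/def2-TZVP//B3LYP-D3(BJ)/def2-SVP in the gas phase. In electronic energy in the gas phase, the change from B3LYP-D3(BJ)/def2-SVP to B3LYP-D3(BJ)/def2-TZVP//B3LYP-D3(BJ)/def2-SVP raises the barrier, counted from the separated molecules, by 1.7 kcal/mol.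

What about a second functional? A single point with it yields a barrier that comes to 3.7 kcal/mol in electronic energy above the separated molecules at PBE0-D3(BJ)/def2-SVP//B3LYP-D3(BJ)/def2-SVP in the gas phase. The whole step comes with a -31.6 kcal/mol reaction energy in electronic energy between the separate, relaxed molecules of the two sides at PBE0-D3(BJ)/def2-SVP//B3LYP-D3(BJ)/def2-SVP in the gas phase. In electronic energy in the gas phase, the change from B3LYP-D3(BJ)/def2-SVP to PBE0-D3(BJ)/def2-SVP//B3LYP-D3(BJ)/def2-SVP lowers the barrier, counted from the separated molecules, by 2.6 kcal/mol.

One level remains. Its single point yields a barrier that comes to 4.7 kcal/mol in electronic energy above the separated molecules at PBE0-D3(BJ)/def2-TZVP//B3LYP-D3(BJ)/def2-SVP in the gas phase. For the whole step you have a -37.9 kcal/mol reaction energy in electronic energy between the separate, relaxed molecules of the two sides at PBE0-D3(BJ)/def2-TZVP//B3LYP-D3(BJ)/def2-SVP in the gas phase. In electronic energy in the gas phase, the change from B3LYP-D3(BJ)/def2-SVP to PBE0-D3(BJ)/def2-TZVP//B3LYP-D3(BJ)/def2-SVP lowers the barrier, counted from the separated molecules, by 1.6 kcal/mol.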